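Let's put the step on the board and stand back for a moment: `Cc1cc(C2OCCO2)c[n:3][c:6]1[N:2]=[N+:7]=[N-:9]>>Cc1cc(C2OCCO2)c[n:3]2[c:6]1[n:2][n:7][n:9]2`. The forecaster reasoned that the lone pair on the ring nitrogen N3 should attack the terminal azide nitrogen N9. The step drawn here, read from left to right, is an azide-tetrazole ring closure.

Let's read the drawing together before going on. N3 stands in a six-membered ring and is bonded to C6. C6 carries the azide chain, running through N2 and N7 out to N9. As drawn, N3-N9 forms and nothing breaks. The product has a new five-membered ring fused to the six-membered one. The ring carbon next to C6 bears a methyl group, and two atoms along from that carbon stands a cyclic acetal with two oxygens.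

Now back to the forecaster's reasoning. The forecaster thought that the methyl group would help the attack by raising the lone-pair energy on N3. The forecaster judged the acetal too distant to matter much. Bending the azide should be costly, and so should the partial disruption of the six-membered ring. The forecaster reasoned that these two costs would make up the barrier. The forecaster expected the forming bond to be still long at the saddle point. The forecaster judged that the transition state would be central with plenty of geometric change already invested.

Now we turn to the calculation. The saddle point it locates has a single imaginary frequency of 252i cm-1. On the profile, the path has a single stage.

How high is the climb? Unless something else is named, an energy here is an enthalpy at ωB97M-V/def2-TZVP on geometries from B3LYP-D3(BJ)/def2-SVP in the gas phase and a barrier is counted from the minimum at the reactant end of the path. The computed step has a barrier that comes to 18.0 kcal/mol in enthalpy above the minimum at the reactant end of the path at ωB97M-V/def2-TZVP//B3LYP-D3(BJ)/def2-SVP in the gas phase. The blind forecast of 23.0 kcal/mol for the barrier in enthalpy above the minimum at the reactant end of the path at ωB97M-V/def2-TZVP//B3LYP-D3(BJ)/def2-SVP in the gas phase lies 5.0 kcal/mol over the calculated value. For the step as a whole, the calculation arrives at a reaction energy that comes to -6.3 kcal/mol in enthalpy between the minima at the two ends of the path at ωB97M-V/def2-TZVP//B3LYP-D3(BJ)/def2-SVP in the gas phase.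

Next comes the geometry of the new bond. The optimised structure has an N3-N9 distance of 2.01 Å at the transition state. The forecast of 1.95 Å for N3-N9 is 0.06 Å shorter than the calculated value and counts as a hit. The closed ring has an N3-N9 distance of 1.35 Å at the product end of the path.

Then we look at the electrons. Here the charges are IAO charges and the bond orders are of Wiberg's kind, in the IAO basis, at B3LYP-D3(BJ)/def2-SVP. At the saddle point we read an N3-N9 bond order of 0.43 at the transition state, beside a C6-N2 bond order of 1.17 and an N7-N9 bond order of 2.11.

On the attacking nitrogen we set N3 with a charge of -0.31 e at the reactant end of the path beside N3 with a charge of -0.18 e at the transition state. On the terminal nitrogen of the chain we set N9 with a charge of -0.13 e at the reactant end of the path beside N9 with a charge of -0.07 e at the transition state.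

How far has the new bond come? N3-N9 has covered 35% of the way to its product bond order. The blind forecast that the transition state would be central does not hold: the saddle point is early.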